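`CCC[NH2+:1][BH3-:6].C[CH:8]=[O:5]>>CCC[NH:1][BH2:6].C[CH2:8][OH:5]`

`CCC[NH2+:1][BH3-:6].[CH2:8]=[O:5]>>CCC[NH:1][BH2:6].[CH3:8][OH:5]`

Taken from left to right as drawn, the one reaction is a transfer of two hydrogens from an amine borane to a carbonyl group and so is the other.

In both reactions the left-hand side holds the same amine borane, with a propyl chain and H1 on N1 and with H6 on B6, beside a carbonyl compound in which C8 is double-bonded to O5. That carbonyl compound is acetaldehyde in the methyl member and formaldehyde in the hydrogen member. The right-hand side holds a neutral boron-nitrogen product, with N1 bonded to B6, beside an alcohol: ethanol in the methyl member, methanol in the hydrogen member. H6-C8 and H1-O5 are new bonds on the right-hand side. H1-N1 and B6-H6 are lost. C8-O5 drops to a single bond. The one group that is changed is a methyl group in the methyl member and a hydrogen atom in the hydrogen member. On the left-hand side it sits on the carbonyl carbon C8, and on the right-hand side on the alcohol carbon C8, an atom whose bonds change on both sides.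

Lower means more negative or less positive, and a lower member is named only where the two differ by more than 1.0 kcal/mol; one definition serves both members: right-hand side less left-hand side, taken between the separate, relaxed molecules of the two sides; only the level changes; the reaction energies stay electronic and in the gas phase; the same structures, those optimised at B3LYP-D3(BJ)/def2-SVP, are used at both levels.

At B3LYP-D3(BJ)/def2-SVP the reaction energy of the methyl member is -19.9 kcal/mol and that of the hydrogen member -25.4 kcal/mol, so that the hydrogen member lies 5.5 kcal/mol lower.

At B3LYP-D3(BJ)/def2-TZVP the methyl member shows a reaction energy of -20.0 kcal/mol, the hydrogen member one of -26.2 kcal/mol: the hydrogen member is lower in reaction energy by 6.2 kcal/mol.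

Subtracting the methyl member's reaction energy from the hydrogen member's gives the energy of a formal exchange: the hydrogen member's reaction forwards, the methyl member's backwards.

Putting B3LYP-D3(BJ)/def2-TZVP in place of B3LYP-D3(BJ)/def2-SVP shifts the methyl member's reaction energy by -0.1 kcal/mol and the hydrogen member's by -0.8 kcal/mol: the difference goes from -5.5 kcal/mol to -6.2 kcal/mol, a change of 0.7 kcal/mol.

In this class, where 271 pairs of 249 reactions are counted, signs aside, the median is 0.5 kcal/mol for a reaction energy's shift and 0.4 kcal/mol for a difference's change, and 1.0 kcal/mol bounds the change in eight pairs out of ten; for the 198 pairs that can be ranked at B3LYP-D3(BJ)/def2-SVP, the ranking at B3LYP-D3(BJ)/def2-TZVP is the same in 187, reversed in none and too close to call in 11; that count includes this pair.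

For one more pair from the class, carry the difference at B3LYP-D3(BJ)/def2-SVP over unchanged; eight times out of ten the difference at B3LYP-D3(BJ)/def2-TZVP lies within 1.0 kcal/mol of that; in 187 of the 198 ranked pairs the lower member stays the same; one reaction energy alone shifts by 0.5 kcal/mol in the median, more than the 0.4 kcal/mol of a difference but short of double; the 1.0 kcal/mol reflects how the differences scatter, not how accurate either level is.

This pair: a change of 0.7 kcal/mol in the difference, within the 1.0 kcal/mol that covers eight pairs in ten; at B3LYP-D3(BJ)/def2-SVP as at B3LYP-D3(BJ)/def2-TZVP, the lower reaction energy belongs to the hydrogen member.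

How often such an estimate holds was counted on some computed cases of the class; for further cases it may hold less often.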